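`C[C:3](=[C:6](C)C)/[C:5](N)=[CH:8]/N`

The one bond to make is C6-C8, in `C[C:3](=[C:6](C)C)/[C:5](N)=[CH:8]/N>>C[C:3]1=[C:5](N)[CH:8](N)[C:6]1(C)C`. Nothing is broken outright; three bonds change order instead. C5-C8 drops to a single bond, C5-C3 rises to a double bond, and C3-C6 drops to a single bond.

Read the left side the way you would sketch it. C3 carries a methyl group and is double-bonded to C6, which carries two methyl groups. C3 is also singly bonded to C5, which bears an amino group, and C5 is double-bonded to C8, which bears the other amino group and one hydrogen. So the four carbons form an open chain in the sequence C6, C3, C5, C8, with C6 and C8 at its two ends. On the right side those two ends are joined, so a four-membered ring closes, made of C3, C5, C8 and C6. The double bond now sits between C3 and C5, and every substituent stays on the carbon that held it. No atom leaves and none arrives: the product is an isomer of the reactant.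

For the energies that come up, unless something else is named, an energy here is an electronic energy at B3LYP-D3(BJ)/def2-SVP in the gas phase, and a barrier is counted from the minimum at the reactant end of the path. For the bonds, the charges are IAO charges and the bond orders are of Wiberg's kind, in the IAO basis.

In how many stages does this ring closure run? The path runs in one stage. Where does the transition state lie? The transition state lies at 61% of the stretch of the path in which the bonds change. And how does that spot read when judged by the bonds? Judged by how far the bond changes have come, the transition state is central.

Watch C6 and C8, the two ends of the chain: at 61% of the stretch of the path in which the bonds change the electronic energy at B3LYP-D3(BJ)/def2-SVP in the gas phase is 30.7 kcal/mol above the minimum at the reactant end of the path, with C6-C8 at 2.23 Å (bond order 0.45). How high is the climb for the ring closure? The calculation puts it at a barrier of 30.7 kcal/mol in electronic energy above the minimum at the reactant end of the path at B3LYP-D3(BJ)/def2-SVP in the gas phase. Beside it stands a barrier of 33.4 kcal/mol in electronic energy above the minimum at the reactant end of the path at ωB97M-V/def2-TZVP//B3LYP-D3(BJ)/def2-SVP in the gas phase.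

At what point of the stretch is C6-C8 midway through its change? C6-C8 is half changed at 63% of the stretch of the path in which the bonds change.

Stay with C6 and C8 once more: at 100% of the stretch of the path in which the bonds change the electronic energy at B3LYP-D3(BJ)/def2-SVP in the gas phase is 13.6 kcal/mol above the minimum at the reactant end of the path, with C6-C8 at 1.68 Å (bond order 0.86). At 100% of that stretch the path is not yet at its end: the energy there lies 9.1 kcal/mol above the minimum at the product end of the path. For the whole reaction there is a reaction energy of 4.5 kcal/mol in electronic energy between the minima at the two ends of the path at B3LYP-D3(BJ)/def2-SVP in the gas phase.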